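I start with two bonds in `COC(=O)[C:4]([CH2:3][C@@H:8](OC)[CH:6]=[CH2:1])=[CH2:5]>>COC(=O)[C:4](=[CH2:3])[CH2:5][CH2:1]/[CH:6]=[CH:8]\OC`: C1-C5 has to form and C8-C3 has to break.

The step drawn here, read from left to right, is a Cope rearrangement.

I read the chain atom by atom. C1 is the methylene end of the vinyl group, and it is joined to C6. C6 is joined to C8, which carries the methoxy group. C8 is joined to C3, and C3 to C4. C4 carries the ester group and the methylene end C5. So six atoms run in a line: C1, C6, C8, C3, C4, C5. The two ends of that line are the atoms that join. C1-C6 drops to a single bond. C4-C5 drops to a single bond. C6-C8 rises to a double bond. C3-C4 rises to a double bond. The methoxy group stays on C8 and the ester group stays on C4, and I read this off `C=C(CC/C=C\OC)C(=O)OC`.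

Now the geometry. I take the saddle point and the minima on both sides as optimised at B3LYP-D3(BJ)/def2-SVP in gas phase. At that saddle point the reacting atoms form a ring of six atoms, a boat. Every other level I use is a single point on those geometries.

I have three questions. How high is the barrier at the geometry's own level? What do the other levels give for this saddle point? How far does each figure stand from the opening one?

Unless something else is named, an energy here is an electronic energy at B3LYP-D3(BJ)/def2-SVP in the gas phase and a barrier is counted from the reactant at its lowest located minimum.

I begin with the geometry's own level: the step has to pay a 36.5 kcal/mol barrier at B3LYP-D3(BJ)/def2-SVP in the gas phase, in electronic energy, above the reactant at its lowest located minimum. I go through the names in turn, one functional after another. The first single point gives a 40.2 kcal/mol barrier at B3LYP/6-31G(d)//B3LYP-D3(BJ)/def2-SVP in the gas phase, in electronic energy, above the reactant at its lowest located minimum. The second brings a 38.2 kcal/mol barrier at PBE0-D3(BJ)/def2-TZVP//B3LYP-D3(BJ)/def2-SVP in the gas phase, in electronic energy, above the reactant at its lowest located minimum. The third yields a 44.3 kcal/mol barrier at ωB97M-V/def2-TZVP//B3LYP-D3(BJ)/def2-SVP in the gas phase, in electronic energy, above the reactant at its lowest located minimum.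

Now the reaction energies, in the same order. Between the two structures I have a reaction energy of -2.9 kcal/mol at B3LYP-D3(BJ)/def2-SVP in the gas phase, in electronic energy, between the reactant and the product, each at its lowest located minimum. The first single point has a reaction energy of -2.3 kcal/mol at B3LYP/6-31G(d)//B3LYP-D3(BJ)/def2-SVP in the gas phase, in electronic energy, between the reactant and the product, each at its lowest located minimum. The second has a reaction energy of -2.6 kcal/mol at PBE0-D3(BJ)/def2-TZVP//B3LYP-D3(BJ)/def2-SVP in the gas phase, in electronic energy, between the reactant and the product, each at its lowest located minimum. The third has a reaction energy of -1.1 kcal/mol at ωB97M-V/def2-TZVP//B3LYP-D3(BJ)/def2-SVP in the gas phase, in electronic energy, between the reactant and the product, each at its lowest located minimum.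

Back to the barrier, and to my last question. I keep the same order. From B3LYP-D3(BJ)/def2-SVP to B3LYP/6-31G(d)//B3LYP-D3(BJ)/def2-SVP the barrier, counted from the reactant at its lowest located minimum, rises by 3.7 kcal/mol; both barriers are in electronic energy in the gas phase. On to the second single point: from B3LYP-D3(BJ)/def2-SVP to PBE0-D3(BJ)/def2-TZVP//B3LYP-D3(BJ)/def2-SVP the barrier, counted from the reactant at its lowest located minimum, rises by 1.7 kcal/mol; both barriers are in electronic energy in the gas phase. And the third: from B3LYP-D3(BJ)/def2-SVP to ωB97M-V/def2-TZVP//B3LYP-D3(BJ)/def2-SVP the barrier, counted from the reactant at its lowest located minimum, rises by 7.8 kcal/mol; both barriers are in electronic energy in the gas phase.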